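The bonds to be made and broken can be read from the drawn reaction, `Clc1cccc([N:7]=[N+:5]=[N-:9])c1.O=C(C(F)(F)F)[CH:2]=[CH2:4]>>O=C(C(F)(F)F)[C@@H:2]1[N:9]=[N:5][N:7](c2cccc(Cl)c2)[CH2:4]1`: N7-C4 and N9-C2 are the two new bonds, and no drawn bond breaks outright. C4-C2 drops to a single bond. N7-N5 drops to a single bond as well. On the azide, N7 carries the chlorophenyl ring, N5 is the central nitrogen and N9 the terminal one. On the alkene, C4 is the methylene end, and C2 carries the carbonyl group with its trifluoromethyl group. The labels therefore say which end goes where: N7 joins C4 and N9 joins C2, and the product holds a ring of five atoms, made up of C2, N9, N5, N7 and C4.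

As drawn, from left to right, this step is a 1,3-dipolar cycloaddition of an azide to an alkene.

The saddle point and the minima on both sides were optimised at B3LYP-D3(BJ)/def2-SVP in the gas phase, and every other level named below is a single point on those geometries. At the saddle point the reacting atoms form a ring of five atoms, and the shape is s-cis: the oxygen of the carbonyl group on C2 lies on the same side of its bond to C2 as the double bond C4-C2. Two questions are open. How high is the barrier for this saddle point, and what does the overall step release or cost? And how far do these numbers differ from level to level?

Here the level is B3LYP-D3(BJ)/def2-SVP in the gas phase, energies are told in electronic energy and a barrier is measured from the separated molecules, save where something else is named. The calculation gives a barrier that comes to 8.8 kcal/mol above the separated molecules, in electronic energy at B3LYP-D3(BJ)/def2-SVP in the gas phase. The overall step comes with a -25.1 kcal/mol reaction energy between the separate, relaxed molecules of the two sides, in electronic energy at B3LYP-D3(BJ)/def2-SVP in the gas phase.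

What remains when the dispersion term is left out of the energy? The single point of that kind carries a barrier that comes to 15.6 kcal/mol above the separated molecules, in electronic energy at B3LYP/def2-SVP//B3LYP-D3(BJ)/def2-SVP in the gas phase. For the overall step, the same single points yield a -18.8 kcal/mol reaction energy between the separate, relaxed molecules of the two sides, in electronic energy at B3LYP/def2-SVP//B3LYP-D3(BJ)/def2-SVP in the gas phase. At B3LYP-D3(BJ)/def2-SVP, in electronic energy, the D3(BJ) dispersion term lowers the barrier, counted from the separated molecules, by 6.8 kcal/mol.

What do M06-2X/6-31G(d) and M06-2X/6-311+G(d,p) give for the same structures? These two levels differ from each other in their basis sets. The first of the two brings a barrier that comes to 12.0 kcal/mol above the separated molecules, in electronic energy at M06-2X/6-31G(d)//B3LYP-D3(BJ)/def2-SVP in the gas phase. Its figure for the overall step is a -31.6 kcal/mol reaction energy between the separate, relaxed molecules of the two sides, in electronic energy at M06-2X/6-31G(d)//B3LYP-D3(BJ)/def2-SVP in the gas phase. Against the level of the geometry, in electronic energy in the gas phase, the change from B3LYP-D3(BJ)/def2-SVP to M06-2X/6-31G(d)//B3LYP-D3(BJ)/def2-SVP raises the barrier, counted from the separated molecules, by 3.2 kcal/mol. The second of the two brings a barrier that comes to 13.6 kcal/mol above the separated molecules, in electronic energy at M06-2X/6-311+G(d,p)//B3LYP-D3(BJ)/def2-SVP in the gas phase. Its figure for the overall step is a -27.3 kcal/mol reaction energy between the separate, relaxed molecules of the two sides, in electronic energy at M06-2X/6-311+G(d,p)//B3LYP-D3(BJ)/def2-SVP in the gas phase. Set beside the level of the geometry once more, in electronic energy in the gas phase, the change from B3LYP-D3(BJ)/def2-SVP to M06-2X/6-311+G(d,p)//B3LYP-D3(BJ)/def2-SVP raises the barrier, counted from the separated molecules, by 4.8 kcal/mol.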